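`[CH2:4]=[N+:6]=[N-:8].CN(c1ccccc1)[C:2]#[N:1]>>CN(c1ccccc1)[C:2]1=[N:1][N:8]=[N:6][CH2:4]1`

`[CH2:4]=[N+:6]=[N-:8].CCN(C)[C:2]#[N:1]>>CCN(C)[C:2]1=[N:1][N:8]=[N:6][CH2:4]1`

As drawn, from left to right, either reaction is a 1,3-dipolar cycloaddition of a diazo compound to a cyano group.

The single change between the two structures is one group on the amino nitrogen: the phenyl member has a phenyl group there, the ethyl member an ethyl group. In both members that nitrogen also bears a methyl group and is bonded to C2, the carbon of the cyano group, whose other end is N1. The partner in both is diazomethane, a chain of three atoms: the methylene carbon C4, the central nitrogen N6 with a formal positive charge, and the terminal nitrogen N8 with a formal negative charge. C4-C2 forms and N8-N1 forms, two new bonds that join the ends of the chain to the ends of the cyano group. No atom leaves. C4-N6 drops to a single bond, and C2-N1, drawn triple, drops to a double bond. The amino nitrogen that carries the changed group neither gains nor loses a bond; it stands next to C2, an atom that gains one. Each product is a neutral ring of five atoms, C2, N1, N8, N6 and C4, three nitrogens and two carbons, with the amino nitrogen outside the ring on C2.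

The level and the medium stay the same throughout: B3LYP-D3(BJ)/def2-SVP, in the gas phase; both members' barriers are counted from the separated molecules; no structure is optimised anew for the other kind of energy: geometries and harmonic frequencies are those of B3LYP-D3(BJ)/def2-SVP; at 1.0 kcal/mol or less a gap counts as too close to call; the free energies are for 298.15 K, each molecule taken as an ideal gas at 1 atm; the free energy, unlike the electronic energy, counts that two separate molecules give up free motion to reach one saddle point. The phenyl member comes to a barrier of 19.2 kcal/mol in electronic energy, the ethyl member to one of 18.1 kcal/mol: the ethyl member has the lower barrier, by 1.1 kcal/mol. For the phenyl member the barrier in free energy is 31.9 kcal/mol, for the ethyl member it is 31.6 kcal/mol: 0.3 kcal/mol apart, and so too close to call. With the change of the kind of energy the phenyl member's barrier moves by +12.7 kcal/mol and the ethyl member's by +13.5 kcal/mol; the gap between the two, counted as the ethyl member's barrier less the phenyl member's, changes from -1.1 kcal/mol to -0.3 kcal/mol, by 0.8 kcal/mol. Across 32 counted pairs of 31 reactions in this class, a single barrier moves by a median of 13.7 kcal/mol, the gap of a pair by a median of 0.7 kcal/mol, signs left aside; eight of ten gaps stay within 1.2 kcal/mol; 23 of the pairs have a gap that is called in electronic energy: in free energy the order is kept in 17 of these, turned round in none and too close to call in 6; this pair is one of those counted. With a further pair of the class in view, the estimate of the gap in free energy is the gap in electronic energy, to within 1.2 kcal/mol in eight cases of ten; a single barrier is another matter: its median move, 13.7 kcal/mol, is at least twice the gap's, 0.7 kcal/mol; the 1.2 kcal/mol comes from the spread of the gaps' moves and says nothing of the error of the harmonic treatment. This pair's own move of the gap, 0.8 kcal/mol, lies within the 1.2 kcal/mol that covers eight cases of ten; the ethyl member has the lower barrier in electronic energy; in free energy the two are too close to call.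

How often such an estimate holds was counted on some computed cases of the class; for further cases it may hold less often.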